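The same two molecules stand at the start of both paths: the alkyne `COCC[C:5]#[CH:8]` and the sulfur compound `C[S:9][OH:4]`. In the alkyne, C5 carries the methoxyethyl chain and C8 carries one hydrogen. In the partner, S9 bears a methyl group and O4, and O4 bears H4. On either path, O4-H4 breaks, H4 lands on one alkyne carbon and S9 bonds to the other. That makes two new bonds and one broken bond on each path. What differs is which carbon takes which atom.

Put S9 on C8 and the former H4 on C5: this is the path named sulfur at less substituted carbon, drawn as `COCC[C:5]#[CH:8].C[S:9][OH:4]>>COCC/[CH:5]=[CH:8]/[S@:9](C)=[O:4]`. It ends at `COCC/[CH:5]=[CH:8]/[S@:9](C)=[O:4]`, with one hydrogen on each of the two alkene carbons. Put S9 on C5 and the former H4 on C8: this is the path named sulfur at more substituted carbon, drawn as `COCC[C:5]#[CH:8].C[S:9][OH:4]>>COCC[C:5](=[CH2:8])[S@:9](C)=[O:4]`. It ends at `[CH2:8]=[C:5](CCOC)[S@:9](C)=[O:4]`, where C8 carries two hydrogens and C5 carries both the chain and the sulfur. In both products, S9 keeps its methyl group and O4.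

Three things are open. How far have the new bonds come at each transition state? How high does each transition state stand above the separated starting molecules? And what tells the two transition states apart?

Take the bonds. For this question, bond orders are Wiberg bond orders in the IAO basis and charges are IAO charges, at B3LYP-D3(BJ)/def2-SVP. With sulfur going to C8, C8-S9 has covered 47% of the way to its product bond order at the transition state of the sulfur at less substituted carbon path, and C5-H4 has covered 36% of the way to its product bond order. With sulfur going to C5, C5-S9 has covered 45% of the way to its product bond order at the transition state of the sulfur at more substituted carbon path, and C8-H4 has covered 38% of the way to its product bond order. Where does each transition state stand along its path? In the calculation, the transition state is central in both paths.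

Now the heights, both counted from one common zero. Here, unless the sentence names something else, read every energy as electronic energy at ωB97M-V/def2-TZVP on geometries from B3LYP-D3(BJ)/def2-SVP in the gas phase and every barrier as measured from the separated molecules. In the calculation, going from the sulfur at more substituted carbon path to the sulfur at less substituted carbon path raises the barrier in electronic energy above the separated molecules at ωB97M-V/def2-TZVP//B3LYP-D3(BJ)/def2-SVP in the gas phase by 1.3 kcal/mol, from 14.4 kcal/mol to 15.7 kcal/mol. Set side by side, these two barriers give the verdict: the sulfur at more substituted carbon path is favoured over the sulfur at less substituted carbon path, of the paths computed.

What about the two products? Their energies relative to the starting molecules come out like this: the reaction energy in electronic energy between the separate, relaxed molecules of the two sides at ωB97M-V/def2-TZVP//B3LYP-D3(BJ)/def2-SVP in the gas phase on the sulfur at more substituted carbon path, -30.5 kcal/mol, and that on the sulfur at less substituted carbon path, -29.6 kcal/mol, are about the same.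

What tells the two transition states apart? Begin with what they share: the two paths are about the same in the share of its change in bond order that O4-H4 has made, the charge on O4 and the charge on H4, all at the transition state. For H4 on its way between the atoms, at the transition state of the sulfur at less substituted carbon path, O4-H4 and C5-H4 are about equally far along, and O4-H4 and C8-H4 are about equally far along at the transition state of the sulfur at more substituted carbon path.

The contrast lies on the alkyne carbons, the atoms that swap roles between the paths. The optimised structure with sulfur going to C8 has a charge of -0.17 e on C5 at the transition state of the sulfur at less substituted carbon path, beside a charge of -0.24 e on C8. The structure with sulfur going to C5 has a charge of -0.02 e on C5 at the transition state of the sulfur at more substituted carbon path, beside a charge of -0.37 e on C8. And the sulfur atom itself? The charge on S9 at the transition state of the sulfur at more substituted carbon path, 0.61 e, is more negative than that at the transition state of the sulfur at less substituted carbon path, 0.64 e.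

One question remains: how do the two barriers look with the method that supplied the geometries? The barrier in electronic energy above the separated molecules at B3LYP-D3(BJ)/def2-SVP in the gas phase on the sulfur at less substituted carbon path, 10.1 kcal/mol, is higher than that on the sulfur at more substituted carbon path, 8.2 kcal/mol.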